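`C/[N+:3]([CH2-:6])=[CH:9]\C.C[CH:1]=[CH2:8]`

Both reactions start from the same dipole, `C/[N+:3]([CH2-:6])=[CH:9]\C`, and both give it an alkene with a plain methylene end, C8. The methyl case is drawn as `C/[N+:3]([CH2-:6])=[CH:9]\C.C[CH:1]=[CH2:8]>>C[N:3]1[CH2:6][C@H:1](C)[CH2:8][C@@H:9]1C`. C9 bonds to C8, C6 bonds to C1, and a ring of five atoms closes with N3 in it. In the same step C9-N3 and C8-C1 drop to single bonds.

The one thing that differs is the group on C1: methyl in `[CH2:8]=[CH:1]C`, methoxy in `[CH2:8]=[CH:1]OC`. C1 is one of the atoms that takes on a new bond. The group stands directly on a reacting atom. A chemist planning this pair has two questions. What does the swap do to the barrier? And at the transition state, what becomes of the new bond at the carbon that carries the group, and of the new bond at the plain end?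

Barrier first. The level is ωB97M-V/def2-TZVP//B3LYP-D3(BJ)/def2-SVP in the gas phase, the energies are given in electronic energy and a barrier is counted from the separated molecules, unless something else is named. From the methyl member to the methoxy member the barrier in electronic energy above the separated molecules at ωB97M-V/def2-TZVP//B3LYP-D3(BJ)/def2-SVP in the gas phase goes up by 1.2 kcal/mol, from -1.1 kcal/mol to 0.1 kcal/mol.

Now the transition states. In both members the reacting atoms form a ring of five atoms, and both are endo. For the bonds, the bond orders are of Wiberg's kind, in the IAO basis, at B3LYP-D3(BJ)/def2-SVP. Start at the carbon that carries the group, with C6-C1. The two members are about the same in the C6-C1 distance, the share of its change in bond order that C9-C8 has made and the share of its change in bond order that C6-C1 has made, all at the transition state. Then the other new bond, C9-C8, at the plain methylene end. C9-C8 at the transition state of the methoxy member, 2.45 Å, is shorter than that bond at the transition state of the methyl member, 2.53 Å.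

Inside each member the two new bonds can be set against each other. C9-C8 at the transition state of the methyl member, 2.53 Å, and C6-C1, 2.52 Å, are about the same, and at the transition state of the methyl member, C6-C1 and C9-C8 are about equally far along. C9-C8 at the transition state of the methoxy member, 2.45 Å, is shorter than C6-C1, 2.51 Å, while at the transition state of the methoxy member, C9-C8 and C6-C1 are about equally far along. Where on the path do these saddle points sit? The transition state is early in both members.

Where does the step end? The products are `C[C@@H]1C[C@H](C)N(C)C1` for methyl and `CO[C@H]1C[C@@H](C)N(C)C1` for methoxy. The reaction energy in electronic energy between the separate, relaxed molecules of the two sides at ωB97M-V/def2-TZVP//B3LYP-D3(BJ)/def2-SVP in the gas phase for the methyl member, -77.8 kcal/mol, is lower than that for the methoxy member, -74.2 kcal/mol.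

And the C9-C8 distance at the transition state: does it go along with the barrier?

In this pair the lower barrier in electronic energy above the separated molecules at ωB97M-V/def2-TZVP//B3LYP-D3(BJ)/def2-SVP in the gas phase goes with the longer C9-C8 distance at the transition state.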